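`C[N+:3](=[CH2:5])[N-:1]C(=O)C(F)(F)F.FC(F)(F)OC[C:6]#[CH:2]>>C[N:3]1[CH2:5][C:6](COC(F)(F)F)=[CH:2][N:1]1C(=O)C(F)(F)F`

`C[N+:3](=[CH2:5])[N-:1]C(=O)C(F)(F)F.c1cc(C[C:6]#[CH:2])co1>>C[N:3]1[CH2:5][C:6](Cc2ccoc2)=[CH:2][N:1]1C(=O)C(F)(F)F`

Each of the two reactions drawn here, read from left to right, is a 1,3-dipolar cycloaddition of an azomethine imine to an alkyne.

The single change between the two structures lies in the alkyne: the trifluoromethoxy member carries a trifluoromethoxy group where the 3-furyl member carries a 3-furyl group, a furan ring attached through a beta carbon. The azomethine imine is the same molecule in both reactions. In it, N3 bears a methyl group and a formal positive charge and is double-bonded to the methylene carbon C5. N1, bonded to N3, bears a trifluoroacetyl group and a formal negative charge. The other partner is a terminal alkyne: C2 is the terminal carbon, bearing hydrogen, and C6 is the internal carbon, bearing a methylene group. The varied group stands on that methylene carbon and is bonded to neither C6 nor C2; the methylene carbon lies between it and C6, an atom that gains a bond.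

In both reactions two bonds form, C5-C6 and N1-C2, and none breaks. C5-N3 drops to a single bond, and C6-C2, a triple bond in the alkyne, is a double bond in the product.

Each product is a five-membered ring of two adjacent nitrogen atoms and three carbon atoms, with no formal charges. The ring keeps the methyl and trifluoroacetyl groups on its nitrogen atoms, and the varied group stands on its side chain.

The barriers are given in electronic energy, in the gas phase; no structure is optimised anew for either level: the geometries are those of B3LYP-D3(BJ)/def2-SVP; a barrier means, for both members, the height above the separated molecules; at 1.0 kcal/mol or less a gap counts as too close to call.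

At B3LYP-D3(BJ)/def2-SVP one finds a barrier of 2.9 kcal/mol for the trifluoromethoxy member and of 5.1 kcal/mol for the 3-furyl member; the gap is 2.2 kcal/mol, and the lower barrier is the trifluoromethoxy member's.

For the trifluoromethoxy member the barrier at ωB97M-V/def2-TZVP is 9.6 kcal/mol, for the 3-furyl member it is 11.3 kcal/mol: the trifluoromethoxy member has the lower barrier, by 1.7 kcal/mol.

With the change of level the trifluoromethoxy member's barrier moves by +6.7 kcal/mol and the 3-furyl member's by +6.2 kcal/mol; with its sign, as the 3-furyl member's barrier less the trifluoromethoxy member's, the gap reads +2.2 kcal/mol and then +1.7 kcal/mol: a move of 0.5 kcal/mol.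

With 150 pairs of 171 reactions of this class counted, the same change of level moves a barrier by 5.2 kcal/mol in the median and a pair's gap by 0.3 kcal/mol, sizes without sign; eight of ten gaps move by 0.8 kcal/mol or less; where the gap is called at B3LYP-D3(BJ)/def2-SVP, in 104 pairs, the order holds at ωB97M-V/def2-TZVP in 97, turns in none and is too close to call in 7; this pair is one of those counted.

For a further pair of this class, the gap at B3LYP-D3(BJ)/def2-SVP carries over to ωB97M-V/def2-TZVP as it is, within 0.8 kcal/mol in eight cases of ten; the barriers themselves move at least twice as far: 5.2 kcal/mol in the median against 0.3 kcal/mol; these numbers are on the change of level alone, not on how true either level is.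

Worked on this pair: a move of 0.5 kcal/mol, within the allowance of 0.8 kcal/mol; the pair's order holds: the trifluoromethoxy member has the lower barrier at B3LYP-D3(BJ)/def2-SVP and at ωB97M-V/def2-TZVP.

How often such an estimate holds was counted on some computed cases of the class; for further cases it may hold less often.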